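Student: How do I go through these two reactions, from what is drawn to what the calculation makes of them?

Tutor: Put the two drawings in front of you and keep them there: the first reaction is `[H]/N=[C:8](/C)[NH2:5].N/[CH:11]=[CH:2]\O>>[H]/N=[C:8](/C)[C@H:11](N)[C@H:2](O)[NH2:5]`, and the second reaction is `C/[CH:13]=[C:6](/C)[C:1](N)=[CH2:14].[H][H]>>C[CH2:13]/[C:6](C)=[C:1](\N)[CH3:14]`. Every labelled atom in them is an atom whose bonds change, and the labels are what you follow. Nothing is lost from either drawing: every atom on the left is found again on the right. Your task is to ask of each labelled atom what it is bonded to on the left and what it is bonded to on the right.

Begin with the first reaction. Its left side holds an amidine: one carbon, C8, carries a methyl group, a doubly bound nitrogen with its hydrogen, and an amino group whose nitrogen is N5. Beside the amidine stands a small alkene. In the alkene C11 bears an amino group, C2 bears a hydroxyl group, and each of these two carbons keeps one hydrogen. Now look at the right side. C8 has parted from N5 and holds C11 instead, while N5 sits on C2. Bond by bond, C8-C11 forms, N5-C2 forms, C8-N5 breaks, and C2-C11 drops to a single bond. The two alkene carbons now stand between C8 and N5. The methyl group and the doubly bound nitrogen stay on C8, the amino group stays on C11, and the hydroxyl group stays on C2. What is new at the end is a chain of four carbons, running from the methyl group through C8 and C11 to C2, and C2 now carries a hydroxyl group and an amino group on one carbon. C11 and C2 are both drawn with a defined configuration in the product. In the calculated transition state the reacting atoms form a ring of four atoms: C8, N5, C2 and C11.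

Each barrier is counted from the separated molecules; all stand at ωB97M-V/def2-TZVP on geometries from B3LYP-D3(BJ)/def2-SVP in the gas phase. A frequency calculation at B3LYP-D3(BJ)/def2-SVP gives the zero-point and thermal terms; the temperature is 298.15 K. The barrier of the first reaction, kind by kind, in kcal/mol: 48.7 (electronic energy), 49.6 (with zero-point energy), 48.2 (enthalpy), 63.1 (free energy, harmonic, 1 atm), 61.4 (free energy, low modes after Grimme, 1 M).

Turn now to the second reaction, whose left side holds a diene and a hydrogen molecule. The chain of the diene starts at the methylene end, C14, which is double-bonded to C1. A single bond leads on to C6, and a double bond leads from there to C13. C1 bears an amino group, C6 bears a methyl group, and C13 bears a methyl group and one hydrogen. Ha and Hb are the two atoms of the hydrogen molecule. On the right side Ha sits on C13 and Hb sits on C14, at the two ends of the old diene. Bond by bond, C13-Ha forms, C14-Hb forms, Ha-Hb breaks, C14-C1 drops to a single bond, C1-C6 rises to a double bond, and C13-C6 drops to a single bond. The product has one carbon-carbon double bond, in the middle of the chain. C14 has become a methyl group, C13 is now the methylene of an ethyl group on C6, and the amino group stays on C1. Six atoms make up the ring of reacting atoms in the calculated transition state: C13, C6, C1, C14, Hb and Ha.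

The second reaction's barrier in kcal/mol: electronic energy 53.0; with zero-point energy 55.6; enthalpy 53.4; free energy (harmonic, 1 atm) 63.5; free energy (low modes after Grimme, 1 M) 61.3. From 1 atm to 1 M both free-energy barriers fall by 1.9 kcal/mol at 298.15 K (RT ln 24.46): in each reaction two molecules become one saddle point. Apart from the standard state, the last step moves the first reaction's barrier by +0.2 and the second's by -0.3 kcal/mol: the low modes' treatment after Grimme.

Now lay the drawings next to each other. In each reaction two bonds form and one breaks, and each reaction starts with an amino group on a carbon of a carbon-carbon double bond. They part in much else. The bond that breaks joins carbon to nitrogen in the first reaction and hydrogen to hydrogen in the second. The first reaction builds a new carbon-carbon bond and a new carbon-nitrogen bond, and the second builds two new carbon-hydrogen bonds. The ring of reacting atoms has four members in the first reaction and six in the second. The product of the first reaction keeps its carbon-nitrogen double bond, and the product of the second keeps one carbon-carbon double bond in a new place. Laid side by side, one or more of the bonds that form or break in the second reaction end at a hydrogen atom, in the first reaction none does; both start from two molecules and end as one; the two are paired because their electronic barriers lie within 5.0 kcal/mol, their heavy atoms within three, they share no molecule and are not of one class. The second reaction's barrier is the higher by 4.3 kcal/mol in electronic energy; in free energy (low modes after Grimme, 1 M) no more than 1.0 kcal/mol lies between the two. Zero-point energy gives -1.7, the step to enthalpy +0.8, the step to free energy +4.8 and the last step +0.5 kcal/mol to the first reaction's barrier less the second's: in sum +4.4 kcal/mol, from -4.3 kcal/mol in electronic energy to +0.1 kcal/mol in free energy (low modes after Grimme, 1 M); a plus raises the first reaction's barrier against the second's. No other step moves the gap as far as the step to free energy does; among pairs of this kind (a hydrogen at the changing bonds in one reaction alone; both from two molecules to one) chosen as this one is, computed alike, in which one step leads at all, it is that step in 42 of every 100; what the step to free energy gives, zero-point energy takes back in part. Going from enthalpy to free energy (harmonic, 1 atm) moves the first reaction's barrier by +14.9 and the second reaction's by +10.1 kcal/mol: the first reaction's step is the higher by 4.8 kcal/mol. The first reaction's step from enthalpy to free energy (harmonic, 1 atm), +14.9 kcal/mol, by its parts: +10.8 from translation, +5.9 from rotation, -1.8 kcal/mol from vibrations. Of the second reaction's step of +10.1 kcal/mol from enthalpy to free energy (harmonic, 1 atm), translation gives +8.4, rotation +0.9, the vibrations +0.8 kcal/mol. The gap between the two steps comes from the motion of whole molecules (translation and rotation), 7.4 kcal/mol; 2.6 kcal/mol of it is taken back by the vibrations; in 82 of 100 pairs of this kind in which this step leads the larger of the two differences comes from the motion of whole molecules. In this pair the two zero-point steps stand the other way round; in 67 of 100 pairs of this kind the zero-point step is the lower where a hydrogen is among the atoms whose bonds form or break; this share is counted over all pairs of the kind, and asks only which zero-point step is the lower.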